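What barrier does the calculation give for the step `[CH:1]#[N+:8][O-:3].CC[C:5]#[C:6]C(=O)OC>>CC[c:5]1[cH:1][n:8][o:3][c:6]1C(=O)OC`, where does that step stand among the steps of its class, and what does this say for a next step of the class? The step drawn here, read from left to right, is a 1,3-dipolar cycloaddition of a nitrile oxide to an alkyne.

Two bonds have to be made, C1-C5 and O3-C6, and no bond has to be broken outright. C1-C5 joins the carbon of the nitrile oxide to the alkyne carbon that bears the ethyl group; O3-C6 joins the oxygen of the nitrile oxide to the alkyne carbon that bears the ester group. Two triple bonds are affected: C1-N8 drops to a double bond, and so does C5-C6.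

The nitrile oxide `[CH:1]#[N+:8][O-:3]` is a chain of three heavy atoms, C1, N8 and O3. C1 carries one hydrogen beside its triple bond to N8, N8 carries the formal positive charge and O3 the formal negative charge. N8-O3 is drawn as a single bond on both sides of the reaction. The alkyne `CC[C:5]#[C:6]C(=O)OC` has C5 and C6 as its triple-bonded carbons, and neither bears a hydrogen: C5 carries an ethyl group, and C6 carries a methyl ester through its carbonyl carbon.

The product `CC[c:5]1[cH:1][n:8][o:3][c:6]1C(=O)OC` is an isoxazole, a five-membered ring closed by the two new bonds. C5 now bears C1 and the ethyl group, C6 bears O3 and the ester group, C1 keeps its hydrogen, and N8 and O3 carry no formal charge.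

Gas phase, electronic energies, barriers from the separated molecules; the geometries come from B3LYP-D3(BJ)/def2-SVP. This step's barrier reads 11.8 kcal/mol at B3LYP-D3(BJ)/def2-SVP and 13.8 kcal/mol at B3LYP-D3(BJ)/def2-TZVP, a move by +2.0 kcal/mol. Among the 111 steps of its class computed alike the median move is +2.8 kcal/mol; between +2.2 kcal/mol and +3.8 kcal/mol lie eight of ten: this step lies under the lower end of that span. For a next step of this class computed alike: add the class's median to the barrier at B3LYP-D3(BJ)/def2-SVP and allow for 1.0 kcal/mol: in eight of ten or more of these steps the sum lay that near the barrier at B3LYP-D3(BJ)/def2-TZVP. For this step the sum is 14.6 kcal/mol and the barrier at B3LYP-D3(BJ)/def2-TZVP 13.8 kcal/mol: 0.8 kcal/mol apart, within the allowance; that allowance is the span's longer side: a step can lie beyond the nearer end of the span and within the allowance; without the median added the miss is 2.0 kcal/mol; this step is one of the 111 steps counted.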